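In `COC(=O)c1ccc([C:9]([CH2:2][O:7][CH:8]=[CH2:5])=[CH2:6])cc1`, the one substituent on the reacting chain stands on C9: a benzene ring that carries a methyl ester group para to C9. The ring and its ester group are the only groups other than hydrogen on the six reacting atoms. C9 has two further neighbours: the terminal methylene carbon C6, joined to it by a double bond, and the methylene carbon C2, joined to it by a single bond. C2 bears the oxygen O7, and O7 carries a vinyl group. The inner carbon of that vinyl group, C8, holds one hydrogen, and its terminal methylene carbon is C5. The heavy atoms therefore run in an open chain from C6 through C9, C2, O7 and C8 to C5, with a double bond at each end.

In this step, the new bond C5-C6 forms between the two ends of that chain, and O7-C2 breaks in the same step. C8-O7 rises to a double bond and C2-C9 rises to a double bond, while C5-C8 drops to a single bond and C9-C6 drops to a single bond. At the transition state, these six atoms form a ring with a boat shape. None of the bonds of the benzene ring or the ester group is among those that change.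

The product is `COC(=O)c1ccc([C:9](=[CH2:2])[CH2:6][CH2:5][CH:8]=[O:7])cc1`, again an open chain. C8 and O7 are now the aldehyde group, and C8 keeps its hydrogen. C5 and C6 are two adjacent methylene groups that link the aldehyde carbon to C9. C2 is now the terminal methylene carbon of the double bond at C9. The benzene ring stays on C9, now an alkene carbon, with the methyl ester group still para to it.

A card of this reaction's class is counted over 54 reactions that we have computed ourselves, each with a path that joins its two ends; each is, as drawn, a Claisen-type [3,3]-sigmatropic rearrangement of an allyl vinyl or allyl aryl ether, sulfide or amine; all of them are computed here along the path that passes through a boat-shaped saddle point, and start from a 5-substituted allyl vinyl ether. Energies are electronic energies at ωB97M-V/def2-TZVP//B3LYP-D3(BJ)/def2-SVP in the gas phase; a barrier counts from the minimum at the reactant end of the path. Eight of ten barriers of the card lie between 33.5 kcal/mol and 37.6 kcal/mol; the median is 35.9 kcal/mol. The card's test on itself: each member is left out in turn and given the median of the others; the mean absolute error is 1.3 kcal/mol, and 83% of the estimates lie within two kcal/mol. The card's estimate for this reaction, made without it, comes to 35.9 kcal/mol. The barrier from the calculation itself is 34.8 kcal/mol. This barrier lies inside the span in which eight of ten of the card's barriers lie. The estimate is 1.1 kcal/mol too high; this miss is about as large as the card's mean error, 1.3 kcal/mol. At the saddle point, C5-C6: between 2.31 Å and 2.43 Å in eight of ten of the card's reactions, 2.38 Å by the card's estimate, 2.36 Å in the calculation; O7-C2: between 1.87 Å and 1.97 Å in eight of ten of the card's reactions, 1.94 Å by the card's estimate, 1.94 Å in the calculation. The saddle point is central, judged by how far the bond changes have come.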